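`CC[C:2](=[O:9])[C@:3](O)([O-:7])[C:4](F)(F)F`

The forecaster thought at once of the charged oxygen O7 on C3 as the source of the push. The two structures are these: `CC[C:2](=[O:9])[C@:3](O)([O-:7])[C:4](F)(F)F>>CC[C@@:2]([O-:9])([C:3](O)=[O:7])[C:4](F)(F)F`. As drawn, from left to right, this step is a 1,2-shift of a carbon group in the hydroxide adduct of an aliphatic 1,2-diketone, the migration step of the benzilic acid rearrangement. On the left, C2 carries the ethyl group and the carbonyl oxygen O9, and C3 carries the hydroxyl group, the charged oxygen O7 and the trifluoromethyl group, whose carbon is C4. On the right, the trifluoromethyl group stands on C2, O9 is the charged oxygen, and C3 belongs to a carboxylic acid function. As drawn, C3-C4 breaks and C4-C2 forms; O7-C3 rises to a double bond and C2-O9 drops to a single bond.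

The forecaster reasoned that the lone pair of O7 would loosen C3-C4 as it gained double-bond character toward C3. It reasoned that the electrons of that bond would pass to C2 and send the charge onto O9. The forecaster judged that the three fluorines should stabilise the partial negative charge on the migrating carbon. The forecaster concluded that the strong push and the anion-stabilising group should make the migration reasonably facile. The forecaster argued that the leaving and receiving carbons were roughly equally substituted, and that a nearly symmetric bridge should result. The forming bond C4-C2 was expected to be a little longer than the breaking bond C3-C4, since C2 would have to pyramidalize to receive the group. A symmetric bridge should place the transition state centrally along the path.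

The calculation locates a saddle point with a single imaginary frequency of 178i cm-1. Along the path the bonds change in one stage. Of the stretching of the two forming and breaking bonds in the imaginary mode, C3-C4 makes up 85%, and of the stretching of the two forming and breaking bonds in the imaginary mode, C4-C2 makes up 15%. The bond that breaks appears in the optimised structures as C3-C4 at 1.58 Å at the reactant end of the path and C3-C4 at 2.22 Å at the transition state. The forecast of 2.05 Å for C3-C4 was 0.17 Å too short. The bond that forms stands as C4-C2 at 1.57 Å at the product end of the path, against C4-C2 at 2.45 Å at the transition state. The forecast of 2.15 Å for C4-C2 was 0.30 Å too short. Side by side, C4-C2 at the transition state, 2.45 Å, is longer than C3-C4, 2.22 Å.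

The next question is how far the electrons have moved at this geometry. The charges are IAO charges and the bond orders are of Wiberg's kind, in the IAO basis, at B3LYP-D3(BJ)/ma-def2-SVP (with p functions on hydrogen). The two bonds to the migrating carbon show a bond order of 0.27 for C3-C4 at the transition state and a bond order of 0.14 for C4-C2. The two carbon-oxygen bonds on the drawn list show a bond order of 1.56 for O7-C3 and a bond order of 1.69 for C2-O9. C3-C4 has covered 69% of the way to its product bond order, and C4-C2 has covered 16% of the way to its product bond order. At the transition state, C4-C2 is less advanced than C3-C4. The two forming and breaking bonds have made 42% of their change in bond order on average at the transition state. The blind forecast that the transition state would be central holds: the transition state is central.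

The three carbons of the shift can also be followed by their charges. The migrating carbon shows 0.75 e on C4 at the reactant end of the path and 0.48 e on C4 at the transition state. The carbon that gives up the group shows 0.35 e on C3 at the reactant end of the path and 0.46 e on C3 at the transition state. The receiving carbon shows 0.36 e on C2 at the reactant end of the path and 0.34 e on C2 at the transition state.

Energies come last. The level is ωB97M-V/def2-TZVP//B3LYP-D3(BJ)/ma-def2-SVP (with p functions on hydrogen) in a conductor-like polarizable continuum model of water and the energies are given in free energy (harmonic, 1 atm), unless something else is named; a barrier is counted from the reactant at its lowest located minimum; the geometries were optimised in that medium too. For the step as a whole, the calculation gives a reaction energy in free energy (harmonic, 1 atm) between the separate, relaxed molecules of the two sides at ωB97M-V/def2-TZVP//B3LYP-D3(BJ)/ma-def2-SVP (with p functions on hydrogen) in a conductor-like polarizable continuum model of water that comes to -3.5 kcal/mol. The shift has to pass a 21.7 kcal/mol barrier in free energy (harmonic, 1 atm) above the reactant at its lowest located minimum at ωB97M-V/def2-TZVP//B3LYP-D3(BJ)/ma-def2-SVP (with p functions on hydrogen) in a conductor-like polarizable continuum model of water. The blind forecast of 18.0 kcal/mol for the barrier in free energy (harmonic, 1 atm) above the reactant at its lowest located minimum at ωB97M-V/def2-TZVP//B3LYP-D3(BJ)/ma-def2-SVP (with p functions on hydrogen) in a conductor-like polarizable continuum model of water was 3.7 kcal/mol too low.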